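Question: in the reaction `C[C:1]1=[C:3](N)N[CH2:6][C:8]1=[O:4]>>C[C:1](=[C:8]=[O:4])[C@@:3]1(N)N[CH2:6]1`, is the ring methylene carbon next to the ketone carbonyl most negative at the transition state, of the three places along the path?

Answer. The reactant `C[C:1]1=[C:3](N)N[CH2:6][C:8]1=[O:4]` is a five-membered ring holding a ketone, a methyl-bearing double bond, an amino group and a ring nitrogen. The product `C[C:1](=[C:8]=[O:4])[C@@:3]1(N)N[CH2:6]1` is a three-membered ring with nitrogen in it, joined to a ketene. As drawn, C6-C3 forms and C6-C8 breaks.

Atom by atom, the IAO charge, at B3LYP-D3(BJ)/def2-SVP, in e at the reactant end of the path, then at the transition state, then at the product end: C6 -0.19, -0.34, -0.20; C8 0.33, 0.39, 0.41; C1 -0.18, -0.22, -0.20; C3 0.25, 0.31, 0.23; O4 -0.47, -0.33, -0.29.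

C6 is the methylene carbon between the ring nitrogen and the carbonyl carbon, and at the transition state C6 is more negative than at the reactant end of the path, by 0.15 e, and than at the product end, by 0.14 e. O4 is the carbonyl oxygen of the ketone and the end atom of the ketene; in the computed structures, on the way to the transition state O4 has become more positive by 0.14 e: the largest such shift among the labelled atoms.

The Wiberg bond orders (IAO basis, at B3LYP-D3(BJ)/def2-SVP) of the bonds that change, again at the reactant end of the path, the transition state and the product end: C6-C3 0.00, 0.46, 0.95; C6-C8 0.94, 0.24, 0.00; C8-C1 1.15, 1.55, 1.69; C8-O4 1.72, 1.93, 2.04; C3-C1 1.45, 1.04, 0.95.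

C8 is the carbonyl carbon that the methylene group leaves, and C3 is the ring carbon bearing the amino group, to which that methylene group becomes attached. In the calculation, of the bonds that form or break, C6-C8, which breaks, has come furthest at the transition state, 74% of its change in bond order, and C6-C3, which forms, least, 48%. C6-C3 makes up 55% of the stretching of the two forming and breaking bonds in the transition state's imaginary mode (547i cm-1): the largest share. Added up over the changing bonds that end at one atom, the Wiberg orders at the reactant end of the path, at the transition state and at the product end come to: C6 (C6-C3 and C6-C8): 0.94, 0.70, 0.95, lowest at the transition state. Lowest at the transition state, by 0.10 or more against both ends, in 95, neither lowest nor highest by that much in 5, highest in 0: that is how the sum of the orders of an atom's changing bonds stands in every 100 labelled atoms, in the steps computed for this set as this one was, that have two or more such bonds and are more negative at the transition state than at either end of the path; C6 is among the 95 with the lowest sum at the transition state.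

For the passage of the methylene group from the carbonyl carbon to the amino-bearing carbon the calculation gives an 81.6 kcal/mol barrier in electronic energy above the minimum at the reactant end of the path at ωB97M-V/def2-TZVP//B3LYP-D3(BJ)/def2-SVP in the gas phase.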